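I start with the two drawn molecules, `[C-:1]#[O+:3]` and `[H]/N=C\[C:8](=O)[N:2](N)O`. The small one is carbon monoxide, drawn with a formal negative charge on C1 and a formal positive charge on O3. The other is an amide. Its carbonyl carbon C8 carries an oxygen, the imine carbon on one side and N2 on the other. N2 itself holds an amino group and a hydroxyl group.

Now the product, `[H]/N=C\[C:8](=O)[C:1](=[O:3])[N:2](N)O`. C1 sits between C8 and N2. I commit to that reading: this is an insertion of C1 into the amide bond. N2-C8 breaks. C8-C1 forms. N2-C1 forms. The product has two carbonyl groups side by side, and C1 is the one bound to N2. In the drawing, C1-O3 drops to a double bond.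

What does the saddle point look like? C1, C8 and N2 form a three-membered ring there, and O3 stays outside that ring, attached to C1.

The whole step, written with labels, is `[C-:1]#[O+:3].[H]/N=C\[C:8](=O)[N:2](N)O>>[H]/N=C\[C:8](=O)[C:1](=[O:3])[N:2](N)O`.

The structures are settled. The open questions are about energy. How high is the barrier at the level that gave the geometries? What does each other level say when applied to those same structures? What does the dispersion term contribute?

One convention before any number: what follows is electronic energy at B3LYP-D3(BJ)/def2-SVP in the gas phase wherever nothing else is named, with each barrier counted from the separated molecules.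

For the insertion I note a barrier of 49.0 kcal/mol in electronic energy above the separated molecules at B3LYP-D3(BJ)/def2-SVP in the gas phase.

Next I take the level closest to it by name. That leaves a barrier of 52.5 kcal/mol in electronic energy above the separated molecules at B3LYP/def2-SVP//B3LYP-D3(BJ)/def2-SVP in the gas phase. Between these two, at B3LYP-D3(BJ)/def2-SVP, in electronic energy, the D3(BJ) dispersion term lowers the barrier, counted from the separated molecules, by 3.5 kcal/mol.

Now I move to the next level by name. The single points yield a barrier of 55.9 kcal/mol in electronic energy above the separated molecules at M06-2X/def2-TZVP//B3LYP-D3(BJ)/def2-SVP in the gas phase. As for the shift, set against B3LYP-D3(BJ)/def2-SVP, M06-2X/def2-TZVP//B3LYP-D3(BJ)/def2-SVP raises the barrier, counted from the separated molecules, by 6.9 kcal/mol, both in electronic energy in the gas phase.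

One level remains. On the same structures I find a barrier of 55.5 kcal/mol in electronic energy above the separated molecules at ωB97M-V/def2-TZVP//B3LYP-D3(BJ)/def2-SVP in the gas phase. For this level's shift, set against B3LYP-D3(BJ)/def2-SVP, ωB97M-V/def2-TZVP//B3LYP-D3(BJ)/def2-SVP raises the barrier, counted from the separated molecules, by 6.5 kcal/mol, both in electronic energy in the gas phase.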